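A: Look at the groups on the reacting atoms in `c1(c(nc(C)c2c1C(N(Cc1ccccc1)C2=O)=O)[C:9](=O)[O-:3])N.C(=C)[CH2:4][Br:5]>>c1cc(CN2C(c3c(C2=O)c(nc([C:9](=O)[O:3][CH2:4]C=C)c3N)C)=O)ccc1.[Br-:5]`. O3 is a carboxylate oxygen bearing the formal negative charge. It is bonded to C9, which also carries a carbonyl oxygen and hangs on a ring carbon between the ring nitrogen and the carbon with the amino group.

B: And the allyl bromide?

A: C4 is a methylene carbon with Br5 on one side and the vinyl group on the other. Between the two drawings, O3-C4 forms and C4-Br5 breaks. In the product, O3 links C9 to C4 in an ester group, and the formal negative charge has moved to Br5, now bromide.

B: What do you call the step?

A: The drawing shows a halide displacement at carbon by a carboxylate.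

B: How high is its barrier? And does one number answer that, or does the answer depend on the kind of energy and on where the count begins?

A: Take one convention to begin with: barriers count from the separate molecules, as gas-phase electronic energy, except where stated. Both energies and geometries stem from OrbMol v2 (a neural network potential). On that convention the step has a 3.7 kcal/mol barrier, in electronic energy, above the isolated molecules. A single starting conformer underlies the barrier.

B: That is the bare electronic energy. What happens with free energy?

A: On the scale of free energy (298 K and 1 atm, low modes after Grimme), the barrier counted from the separated molecules is 14.4 kcal/mol above its value in electronic energy.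

B: What does the treatment of low modes do?

A: It places each vibration's entropy between that of a harmonic oscillator and that of a free rotor, the softer vibrations lying closer to the rotor, while zero-point energy and enthalpy stay harmonic. The step then carries an 18.1 kcal/mol barrier, in free energy, above the separate molecules.

B: Is there a second place to begin the count?

A: Yes, and from the two partners' complex the electronic barrier is 11.9 kcal/mol higher than from the separate molecules. The same saddle point then has a 15.6 kcal/mol barrier, in electronic energy, above the two partners' complex.

B: And the free energy on that count?

A: There this step has a 17.2 kcal/mol barrier, in free energy, above the two partners' complex. The potential approximates ωB97M-V/def2-TZVPD.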